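`C1CC1[N+:7](=[CH2:4])[O-:1].N#C/[CH:2]=[CH:8]\C#N`

Notes on this step. C4-C2 forms and O1-C8 forms, so two new bonds have to be made. C4-N7 drops to a single bond, and C2-C8 drops to a single bond. The whole thing as drawn: `C1CC1[N+:7](=[CH2:4])[O-:1].N#C/[CH:2]=[CH:8]\C#N>>N#C[C@H:2]1[CH2:4][N:7](C2CC2)[O:1][C@H:8]1C#N`

As drawn, from left to right, this step is a 1,3-dipolar cycloaddition of a nitrone to an alkene.

Reading the left side: in the nitrone `C1CC1[N+:7](=[CH2:4])[O-:1]`, N7 carries the formal plus charge and O1 the formal minus charge, C4 is the methylene end double-bonded to N7, and a cyclopropyl ring is attached to N7. The alkene `N#C/[CH:2]=[CH:8]\C#N` has one cyano group on C2 and one on C8, drawn cis across the double bond. On the right, in `N#C[C@H:2]1[CH2:4][N:7](C2CC2)[O:1][C@H:8]1C#N`, the connections run O1 to N7, N7 to C4, C4 to C2, C2 to C8, and C8 back to O1. N7 and O1 carry no formal charge there. The product holds one five-membered ring beside the cyclopropyl ring. The reacting atoms form a ring of five atoms at the transition state, and its shape is endo, with the cyano group as the reference.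

Now for energies and bond orders, conventions go down here so I can find them again. Here the level is B3LYP-D3(BJ)/def2-SVP in the gas phase, energies are told in electronic energy and a barrier is measured from the complex of the two partners, save where something else is named. By bond order is meant the Wiberg bond order in the IAO basis.

Look at the two atom pairs that must join, C4 with C2 and O1 with C8. In the calculation, 25% of the way along the stretch of the path in which the bonds change, the electronic energy at B3LYP-D3(BJ)/def2-SVP in the gas phase lies 7.7 kcal/mol above the complex of the two partners; C4-C2 measures 2.33 Å (bond order 0.20), O1-C8 measures 2.30 Å (0.17).

Where does the transition state lie? The transition state lies at 49% of the stretch of the path in which the bonds change.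

Judged by the two forming bonds, is that place early, central or late? Early or late is judged here by the bond orders: on average the two forming bonds have come 43% of their way at the transition state (early under 40%, late over 60%), which makes it central; the place on the way, in per cent of the stretch, is a second measure.

Which of C4-C2 and O1-C8 has come further at the transition state? At the transition state, O1-C8 is less advanced than C4-C2.

How high is the climb to that transition state? The calculation gives a barrier that comes to 12.0 kcal/mol above the complex of the two partners, in electronic energy at B3LYP-D3(BJ)/def2-SVP in the gas phase. Beside it stands a barrier that comes to 14.5 kcal/mol above the complex of the two partners, in electronic energy at ωB97M-V/def2-TZVP//B3LYP-D3(BJ)/def2-SVP in the gas phase.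

Do C4-C2 and O1-C8 change together or one after the other? Along the path C4-C2 changes before O1-C8. Per bond, C4-C2 is half changed at 48% of the stretch of the path in which the bonds change, and O1-C8 is half changed at 65% of that stretch. The path has a single stage.

Then the same atom pairs again, C4 with C2 and O1 with C8. On the computed path, 76% of the way along the stretch of the path in which the bonds change, the electronic energy at B3LYP-D3(BJ)/def2-SVP in the gas phase lies 4.7 kcal/mol above the complex of the two partners; C4-C2 measures 1.65 Å (bond order 0.84), O1-C8 measures 1.89 Å (0.59).

At 76% of that stretch the path is not yet at its end: the energy there lies 15.2 kcal/mol above the minimum at the product end of the path. For the whole step, the computed result is a -10.5 kcal/mol reaction energy between the minima at the two ends of the path, in electronic energy at B3LYP-D3(BJ)/def2-SVP in the gas phase.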